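Question: which bonds change in the step `[CH:8]#[N+:3][CH2-:5].CO[C:9](C)=[CH2:4]>>CO[C@@:9]1(C)[CH:8]=[N:3][CH2:5][CH2:4]1`, how far does its computed barrier shift, and what margin does that leave for a further step of the class?

The step drawn here, read from left to right, is a 1,3-dipolar cycloaddition of a nitrile ylide to an alkene.

Answer: two bonds form, C8-C9 and C5-C4, and no bond breaks as drawn. C9-C4 drops to a single bond. The ylide links C8, N3 and C5: C8 carries one hydrogen and a triple bond to N3, N3 bears the formal positive charge, and C5, a methylene end, bears the formal negative charge. In the alkene, C9 carries a methoxy group and a methyl group, and C4 is the methylene end. The product is a five-membered ring with C8 doubly bonded to N3 and no formal charges. C9 is its one stereocentre, drawn with a defined configuration.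

One level serves throughout, B3LYP-D3(BJ)/def2-SVP, and the energies are electronic; each barrier stands above the separated molecules; no structure was relaxed in a solvent model: each such model acts on the gas-phase geometries as they are. This step's barrier stands at 10.7 kcal/mol in the gas phase and at 12.0 kcal/mol in a conductor-like polarizable continuum model of toluene; that makes a shift of +1.3 kcal/mol. Taking the 166 counted steps of the class together, eight of ten shifts lie from +0.5 kcal/mol to +1.5 kcal/mol, around a median of +1.0 kcal/mol; this step belongs to those counted and lies within that span. If a further step of this class is in question, its barrier in the gas phase plus 1.0 kcal/mol stands for the one in the conductor-like model of toluene, the margin being 0.5 kcal/mol (so far does the span reach from its median); the margin tells how well the one medium's barrier can stand in for the other's, nothing on the continuum model's accuracy. With this step's own numbers the rule reads 10.7 kcal/mol plus 1.0 kcal/mol, or 11.7 kcal/mol; in the conductor-like model of toluene the calculation finds 12.0 kcal/mol; the gap, 0.3 kcal/mol, lies inside the margin; without the 1.0 kcal/mol of the rule the gap is 1.3 kcal/mol.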